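The reactant `C[C:5](=[CH:4]/N)/[C:8](C)=[C:6](/C)N` is an open chain of four reacting carbons, C4, C5, C8 and C6, drawn with double bonds at both ends of the chain. C4 bears one hydrogen and an amino group. C6 bears a methyl group and an amino group. The two inner carbons, C5 and C8, carry one methyl group each. In the product `C[C:5]1=[C:8](C)[C:6](C)(N)[CH:4]1N` the same four carbons make up a four-membered ring, and both amino groups stand on saturated ring carbons. Reading the two drawings side by side gives the bond changes. C6-C4 forms and joins the two ends of the chain. C8-C6 drops to a single bond, and so does C5-C4. C8-C5 rises to a double bond and becomes the only double bond of the ring. One bond forms and none breaks.

From the structures alone, a forecaster expected a single twisting motion of the two end carbons toward each other, with the four-carbon pi system shifting along. The forecaster reasoned that one bond made and none broken would leave no place for an intermediate. On the height of the climb, the forecaster argued that closing a diene to a cyclobutene should cost much in any case. It reasoned that the amino groups would give up their conjugation with the diene once they stand on saturated carbons, and that this loss would keep the climb high. The forecaster thought that a cramped reactant chain would take something off the barrier again. The forecaster judged the closure to be clearly uphill, and it inferred that the ring would be close to finished at the saddle point.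

Following the path needs two conventions. For the energies, unless something else is named, an energy here is an electronic energy at B3LYP-D3(BJ)/def2-SVP in the gas phase, and a barrier is counted from the minimum at the reactant end of the path. For the bonds, the bond orders are of Wiberg's kind, in the IAO basis.

The thing to watch along the path is the distance between the two chain ends, C6 and C4. Near the reactant end, at 1% of the stretch of the path in which the bonds change the electronic energy at B3LYP-D3(BJ)/def2-SVP in the gas phase is 26.8 kcal/mol above the minimum at the reactant end of the path, with C6-C4 at 2.88 Å (bond order 0.06). The next place to look is the top of the profile, again at the contact between the two end carbons: at 62% of that stretch the energy is 53.4 kcal/mol, with C6-C4 at 2.31 Å (bond order 0.42). On the number of stages, the blind forecast that the path would run in one stage holds: the path runs in one stage. The forecast that the transition state would be late does not hold: judged by how far the bond changes have come, the transition state is central.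

There remains the question of how high the top lies. The path's own summit corresponds to a 53.4 kcal/mol barrier in electronic energy above the minimum at the reactant end of the path at B3LYP-D3(BJ)/def2-SVP in the gas phase. A single-point energy on the same geometries yields a 58.2 kcal/mol barrier in electronic energy above the minimum at the reactant end of the path at ωB97M-V/def2-TZVP//B3LYP-D3(BJ)/def2-SVP in the gas phase. As to the height, the blind forecast of 40.0 kcal/mol for the barrier in electronic energy above the minimum at the reactant end of the path at B3LYP-D3(BJ)/def2-SVP in the gas phase lies 13.4 kcal/mol under the calculated value.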